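`C=C[C:6]#[N+:2][O-:9].C[C:7](C(F)(F)F)=[O:8]`

A vinyl group sits on C6 of the nitrile oxide `C=C[C:6]#[N+:2][O-:9]`, and a methyl and a trifluoromethyl group sit on C7 of the ketone `C[C:7](C(F)(F)F)=[O:8]`; the product of the step as drawn is `C=C[C:6]1=[N:2][O:9][C@:7](C)(C(F)(F)F)[O:8]1`. As drawn, from left to right, this step is a 1,3-dipolar cycloaddition of a nitrile oxide to a carbonyl group. On the left stand two separate molecules, and neither contains a ring. In the nitrile oxide, C6 is drawn triple-bonded to N2, N2 bears a formal positive charge, and O9, bonded to N2, bears a formal negative charge. In the ketone, C7 is double-bonded to O8. On the right stands one neutral molecule with a five-membered ring, whose atoms run C6, N2, O9, C7, O8 and back to C6. Two bonds form: C6-O8 joins the nitrile oxide carbon to the ketone oxygen, and O9-C7 joins the nitrile oxide oxygen to the ketone carbon. No atom pair bonded on the left stands apart on the right. C6-N2 is drawn as a double bond in the product, and O8-C7 drops to a single bond. The formal charges on N2 and O9 are gone from the drawing. C7 carries four different groups in the product, O8, O9, the methyl and the trifluoromethyl group, and is drawn with one defined configuration. The energies are electronic, in the gas phase; the two levels differ in how the energy is computed, not in the structures: the geometries are those of B3LYP-D3(BJ)/def2-SVP; by reaction energy is meant the difference between the separate, relaxed molecules of the two sides. The reaction energy of this step is -31.6 kcal/mol at B3LYP/def2-SVP, -37.0 kcal/mol at B3LYP-D3(BJ)/def2-SVP; that is a shift of -5.4 kcal/mol. For this class (73 counted steps), the median shift is -5.1 kcal/mol and eight of ten fall between -5.7 kcal/mol and -4.2 kcal/mol; this step, one of those counted, lies inside that span. On a further step of the class, take 5.1 kcal/mol off the value at B3LYP/def2-SVP, and the result estimates that step's reaction energy at B3LYP-D3(BJ)/def2-SVP, usually to within 0.9 kcal/mol (how far that span reaches from its median); what the margin covers is the shift's spread among the counted steps, not the error of either level. For this step the rule yields -31.6 kcal/mol less 5.1 kcal/mol, that is -36.7 kcal/mol; the value computed at B3LYP-D3(BJ)/def2-SVP is -37.0 kcal/mol, 0.3 kcal/mol away, inside the margin.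

How often such an estimate holds was counted on some computed cases of the class; for further cases it may hold less often.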